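`COC(=O)c1ccc([C@:4]2(C)[CH2:8][C:2](=O)[O:3]2)cc1`

Look at the four-membered ring to begin with. C4 carries a methyl group and a benzene ring, and that benzene ring has a methyl ester at its para position. Next to C4 stands C8, a methylene carbon. C8 is joined to C2, a carbonyl carbon, and O3 links C2 back to C4.

What has to happen here? C8-C2 breaks and C4-O3 breaks, and the ring of `COC(=O)c1ccc([C@:4]2(C)[CH2:8][C:2](=O)[O:3]2)cc1` opens into two molecules, `[CH2:8]=[C:4](C)c1ccc(C(=O)OC)cc1` and `O=[C:2]=[O:3]`. C8-C4 rises to a double bond, and so does O3-C2.

Where does the geometry come from? The saddle point and the minima on both sides were optimised at B3LYP-D3(BJ)/def2-SVP, and every other level you meet today is a single point on those geometries. That leaves you with questions. How high is the barrier to this split? How far does the number differ from level to level? And what of the reaction energy? One convention comes ahead of any energy: unless something else is named, an energy here is an electronic energy at B3LYP-D3(BJ)/def2-SVP in the gas phase, and a barrier is counted from the reactant at its lowest located minimum.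

Which level do we take up to begin with? Take the one whose name differs from the geometry's own in the basis set alone. Set against B3LYP-D3(BJ)/def2-SVP, B3LYP-D3(BJ)/def2-TZVP//B3LYP-D3(BJ)/def2-SVP lowers the barrier, counted from the reactant at its lowest located minimum, by 3.6 kcal/mol, both in electronic energy in the gas phase.

And the next one? Its name differs from the geometry's own in both parts. Set against B3LYP-D3(BJ)/def2-SVP, ωB97X-D/def2-TZVP//B3LYP-D3(BJ)/def2-SVP raises the barrier, counted from the reactant at its lowest located minimum, by 4.8 kcal/mol, both in electronic energy in the gas phase.

What do the barriers themselves come to, starting from the geometry's own level? In the calculation, on the geometries optimised at B3LYP-D3(BJ)/def2-SVP, the saddle point's and those of the minima on both sides, the barrier in electronic energy above the reactant at its lowest located minimum in the gas phase comes to 32.5 kcal/mol at B3LYP-D3(BJ)/def2-SVP, 28.9 kcal/mol at B3LYP-D3(BJ)/def2-TZVP and 37.3 kcal/mol at ωB97X-D/def2-TZVP.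

Now look at the two ends of the step, the lactone on one side and the two products on the other, and take the levels in the same order. The calculation starts with a reaction energy of -8.7 kcal/mol in electronic energy between the separate, relaxed molecules of the two sides at B3LYP-D3(BJ)/def2-SVP in the gas phase. Next in the row stands a reaction energy of -14.3 kcal/mol in electronic energy between the separate, relaxed molecules of the two sides at B3LYP-D3(BJ)/def2-TZVP//B3LYP-D3(BJ)/def2-SVP in the gas phase. The row closes with a reaction energy of -9.2 kcal/mol in electronic energy between the separate, relaxed molecules of the two sides at ωB97X-D/def2-TZVP//B3LYP-D3(BJ)/def2-SVP in the gas phase.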